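`C[C:1]([CH3:4])=[CH:6][CH-:10][N+:9]#[C:5]C#N>>C[C:1](=[CH2:4])/[CH:6]=[CH:10]\[N:9]=[CH:5]\C#N`

`C[C:1]([CH3:4])=[CH:6][CH-:10][N+:9]#[C:5]c1c(F)c(F)c(F)c(F)c1F>>C[C:1](=[CH2:4])/[CH:6]=[CH:10]\[N:9]=[CH:5]\c1c(F)c(F)c(F)c(F)c1F`

The two reactions shown share their class: either one, taken from left to right as drawn, is a [1,6] shift of hydrogen from a methyl group, cis to the dipole on the far carbon of the vinyl group, to the nitrile carbon of a C-vinyl nitrile ylide, giving a 2-azatriene.

One group is all that separates the two structures: the cyano member carries a cyano group on C5, and the pentafluorophenyl member carries a pentafluorophenyl ring on that same carbon. The left-hand side of each reaction is an open-chain nitrile ylide. Two methyl groups stand on C1, and one of them is the carbon C4, which holds the hydrogen H4. The chain runs from C1 through C6 and C10 to N9 and ends at the nitrile carbon C5. C10 carries a formal negative charge and N9 a formal positive charge.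

The right-hand side of each reaction is the uncharged azatriene, and the bond changes that lead to it are the same in both members. The bond H4-C5 forms, and H4-C4 breaks. C4-C1 rises to a double bond, which leaves a methylene end at C4. C6-C10 also rises to a double bond, while C1-C6 drops to a single bond. The triple bond at C5 is a double bond on the right-hand side, and the formal charges on C10 and N9 are gone.

The changed group stands directly on C5 on both sides of the reaction, so it sits on an atom whose bonds change. On the left-hand side, C5 holds the group and the triple bond. On the right-hand side, C5 holds the group, the double bond and the former H4.

Reaction energies are ranked with their signs, the more negative being the lower, and not ranked at 1.0 kcal/mol or less apart; either member's reaction energy is a difference between the reactant and the product, each at its lowest located minimum: right-hand side less left-hand side; what is compared throughout is the reaction energy at B3LYP-D3(BJ)/def2-SVP in the gas phase; reactants and products keep the structures optimised at B3LYP-D3(BJ)/def2-SVP, where their harmonic frequencies are computed as well; zero-point correction means adding, for each molecule, the energy that its harmonic vibrations keep at absolute zero.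

The cyano member's reaction energy in electronic energy amounts to -21.4 kcal/mol, the pentafluorophenyl member's to -23.6 kcal/mol, so that the pentafluorophenyl member lies 2.2 kcal/mol lower.

Taken in the zero-point-corrected energy, the reaction energy is -20.5 kcal/mol in the cyano member's case and -22.4 kcal/mol in the pentafluorophenyl member's; the two differ by 1.9 kcal/mol, with the pentafluorophenyl member the lower.

On paper, the pentafluorophenyl member's reaction forwards and the cyano member's backwards add up to an exchange, whose energy is the pentafluorophenyl member's reaction energy less the cyano member's.

As the kind of energy changes, the cyano member's reaction energy shifts by +0.9 kcal/mol, the pentafluorophenyl member's by +1.2 kcal/mol; that takes the difference from -2.2 kcal/mol to -1.9 kcal/mol: a change of 0.3 kcal/mol.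

For this class the count runs over 123 pairs, which draw on 113 reactions: the median shift of a reaction energy is 1.0 kcal/mol in size, the median change of a difference 0.2 kcal/mol; eight in ten differences change by 0.3 kcal/mol or less; ranking is possible in electronic energy for 88 pairs: in the zero-point-corrected energy the ranking comes out the same in 85, opposite in none, too close to call in 3; the pairs counted for the class include this pair.

For one more pair from the class, the difference in electronic energy is kept as the estimate in the zero-point-corrected energy, with 0.3 kcal/mol either way covering eight cases out of ten; the lower member stays the lower in 85 of 88 pairs that can be ranked; single reaction energies are shifted at least twice as much, 1.0 kcal/mol against 0.2 kcal/mol in the median; the accuracy of the harmonic treatment is not what these counts test.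

Carried over unchanged, this pair's difference would be off by 0.3 kcal/mol, within the 0.3 kcal/mol allowed; in electronic energy as in the zero-point-corrected energy, the lower reaction energy belongs to the pentafluorophenyl member.

How often such an estimate holds was counted on some computed cases of the class; for further cases it may hold less often.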